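I start with the drawing: `CC[C:1]1=[CH:6][CH2:5][N:3]1C(C)=O>>CC/[C:1]([CH:6]=[CH2:5])=[N:3]\C(C)=O`. An ethyl group sits on C1. An acetyl group sits on N3. C5 carries two hydrogens and C6 carries one. The ring on the left has four atoms, and the right side has none. There C1 still holds the ethyl group, and C5 is a methylene end.

As drawn, from left to right, this step is a ring opening of N-acyl-2-azetines to N-acyl-1-azadienes.

Now the bonds. N3-C5 breaks. N3-C1 rises to a double bond. C6-C5 rises to a double bond. C1-C6 drops to a single bond.

What should I expect from these structures? One would expect the lone pair on N3 to mix into the breaking bond and make the barrier lower than in an all-carbon ring. The forecaster reasoned that the acetyl group would share that lone pair and delay some of this help. It reasoned that the acetyl group should also favour the imine on the right through conjugation. The forecaster argued that release of the small ring should make the step clearly exothermic. With such a profile the transition state should come early, before the midpoint. Stretching N3-C5 and turning the two ends should be a single event, on a path of one stage with no intermediate.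

Now I need energies and bond orders. Unless something else is named, an energy here is an electronic energy at B3LYP-D3(BJ)/def2-SVP in the gas phase, and a barrier is counted from the minimum at the reactant end of the path. By bond order is meant the Wiberg bond order in the IAO basis, by charge the IAO charge.

I walk the path from the reactant end. My eye goes to N3-C5. 4% into the stretch of the path in which the bonds change, the electronic energy at B3LYP-D3(BJ)/def2-SVP in the gas phase stands at 11.3 kcal/mol above the minimum at the reactant end of the path; N3-C5 is 1.63 Å long (bond order 0.91).

Where does the transition state lie? The transition state comes at 58% of the stretch of the path in which the bonds change.

How high is it? The calculation gives a barrier in electronic energy above the minimum at the reactant end of the path at ωB97M-V/def2-TZVP//B3LYP-D3(BJ)/def2-SVP in the gas phase that comes to 37.3 kcal/mol. On the path itself I find a barrier in electronic energy above the minimum at the reactant end of the path at B3LYP-D3(BJ)/def2-SVP in the gas phase that comes to 35.0 kcal/mol. The blind forecast of 28.0 kcal/mol for the barrier in electronic energy above the minimum at the reactant end of the path at B3LYP-D3(BJ)/def2-SVP in the gas phase came out 7.0 kcal/mol too low.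

Now the position of the saddle. The blind forecast that the transition state would be early does not hold: judged by how far the bond change has come at the transition state, 48% (under 40% early, over 60% late), the transition state is central; the per cent of the stretch says where it lies on the way, which is another measure.

I move on to the shape of the whole path. The blind forecast that the path would run in one stage holds: the path runs in one stage.

Where along the stretch does N3-C5 reach the midpoint of its change? N3-C5 is half changed at 60% of the stretch of the path in which the bonds change.

I commit to one more look at N3-C5, further down the far side. 99% into the stretch of the path in which the bonds change, the electronic energy at B3LYP-D3(BJ)/def2-SVP in the gas phase stands at 19.6 kcal/mol above the minimum at the reactant end of the path; N3-C5 is 2.33 Å long (bond order 0.14).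

The point at 99% of that stretch is not the path's end: its energy stands 25.4 kcal/mol above the minimum at the product end of the path. The step as a whole has a -5.8 kcal/mol reaction energy in electronic energy between the minima at the two ends of the path at B3LYP-D3(BJ)/def2-SVP in the gas phase.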